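`C=C[C:5]([CH:3]=[CH2:1])=[O:9].C1C[CH:2]=[CH:8]O1`

Student: When someone quotes the barrier for this cycloaddition, which number do they mean?

Tutor: Begin with the ring of six atoms in which the bonds change: C1, C3, C5, O9, C8 and C2. Four of them come from the dienone `C=C[C:5]([CH:3]=[CH2:1])=[O:9]`, where C1 and C3 are the ends of one vinyl group, C5 is the carbonyl carbon and O9 its oxygen. The other two, C2 and C8, are the double-bonded carbons of the cyclic enol ether `C1C[CH:2]=[CH:8]O1`, and C8 is the one that carries the ring oxygen. Two bonds form: C1-C2 is a new bond between carbons, and O9-C8 is a new bond from the carbonyl oxygen. Within the ring, C1-C3 drops to a single bond, C5-O9 drops to a single bond, C2-C8 drops to a single bond, and C3-C5 rises to a double bond. The second vinyl group on C5 is untouched and reappears in the product `C=CC1=CC[C@H]2CCO[C@H]2O1`. The transition state has the exo shape.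

How high does this saddle point stand, and does the answer depend on the method that evaluates the energy? A convention is needed before any value means something: the level is ωB97M-V/def2-TZVP//B3LYP-D3(BJ)/def2-SVP in the gas phase and the energies are given in electronic energy, unless something else is named; a barrier is counted from the separated molecules. Under that convention the calculation gives a 17.6 kcal/mol barrier in electronic energy above the separated molecules at ωB97M-V/def2-TZVP//B3LYP-D3(BJ)/def2-SVP in the gas phase.

Now keep every geometry fixed and exchange only the method for the energy. What does each one return? Side by side, on the geometries optimised at B3LYP-D3(BJ)/def2-SVP, the saddle point's and those of the minima on both sides, the barrier in electronic energy above the separated molecules in the gas phase comes to 10.3 kcal/mol at B3LYP-D3(BJ)/def2-SVP, 10.3 kcal/mol at B3LYP-D3(BJ)/6-31G(d), 17.0 kcal/mol at M06-2X/def2-TZVP, 11.1 kcal/mol at PBE0-D3(BJ)/def2-TZVP and 17.6 kcal/mol at ωB97M-V/def2-TZVP.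

The same values can be read as shifts against the geometry's own method. With the other small basis, in electronic energy in the gas phase, the change from B3LYP-D3(BJ)/def2-SVP to B3LYP-D3(BJ)/6-31G(d)//B3LYP-D3(BJ)/def2-SVP moves the barrier, counted from the separated molecules, by 0.0 kcal/mol, which counts as about the same. For the next functional, in electronic energy in the gas phase, the change from B3LYP-D3(BJ)/def2-SVP to PBE0-D3(BJ)/def2-TZVP//B3LYP-D3(BJ)/def2-SVP moves the barrier, counted from the separated molecules, by 0.8 kcal/mol, which counts as about the same. Finally, in electronic energy in the gas phase, the change from B3LYP-D3(BJ)/def2-SVP to M06-2X/def2-TZVP//B3LYP-D3(BJ)/def2-SVP raises the barrier, counted from the separated molecules, by 6.8 kcal/mol.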